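We begin with the bonds that form and break, on this copper complex of an acrylamide: `[Cu:3]<-1(<-[C:1]2N(C(C)C)C=CN2C(C)C)([B:5]2OCCO2)<-[CH2:4]=[CH:2]1C(Nc1ccc(cc1)SCC(Nc1nccc(c1)Cl)=O)=O>>[Cu:3](<-[C:1]1N(C=CN1C(C)C)C(C)C)[C@@H:2](C(=O)Nc1ccc(cc1)SCC(=O)Nc1nccc(c1)Cl)[CH2:4][B:5]1OCCO1`. As drawn, C4-B5 forms while Cu3-B5 and Cu3-C4 break. As drawn, the step is an insertion of an alkene into a copper-boron bond that leaves copper on the inner carbon. In the starting complex Cu3 holds a diisopropyl imidazolylidene carbene and a boryl group. We see the alkene held side-on to Cu3 through C2 and C4, with the amide carbonyl on C2 and a long arylthio amide tail ending in a chloropyridine. This is a single step of the cycle, from a complex treated as already formed. On the boron side we see a five-membered ring that holds B5 between its oxygens. Both geometries and energies come from a neural network potential, OrbMol v2; OrbMol v2 was fitted to ωB97M-V/def2-TZVPD, and a small network trained at that level on like steps corrected energies and geometries alike. All three points were treated as singlets.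

The forecaster had the structures, the type of step, the method and a remark on the start, and no number. The forecaster reasoned that the electron-rich carbene carbon C1 pushed density through copper into the boryl group and left Cu3-B5 strongly nucleophilic, while the amide carbonyl made the terminal carbon C4 electrophilic. It expected boron to slide onto C4 as copper shifted onto C2, through a compact four-centred arrangement. It judged the five-membered ring on boron and the isopropyl groups of the carbene undemanding at the reacting edge, and it set the long arylthio amide tail aside as remote. It reasoned that a start already holding the alkene only needed the alkene turned into the copper-boron plane, and it expected a low barrier. The forecaster also expected a strongly downhill change, as a weak copper-boron bond and a carbon-carbon pi bond gave way to a strong carbon-boron sigma bond and a copper-carbon bond stabilised by the carbonyl, with copper left two-coordinate and nearly linear. It reasoned that an easy, exothermic step had an early saddle point, and it judged that Cu3-B5 stretched only a little there.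

Now we set the forecast beside the calculation. Barriers count from the starting form, as gas-phase electronic energy. We find a 1.1 kcal/mol barrier. The barrier belongs to one starting conformer. The guess of 8.0 kcal/mol for the barrier lay 6.9 kcal/mol too high. We also write down an activation barrier of 37.0 kcal/mol for the way back. One barrier of the step, forward or back, is near the method's error. Now we turn to the other end of the ledger. The step ends 35.9 kcal/mol below its start. For end minus start the guess stood at -30.0 kcal/mol, 5.9 kcal/mol too high.

What does the copper-boron bond do on the climb? Cu3-B5 is 2.01 Å both at the outset and at the top. The guess for Cu3-B5 at the saddle, 2.14 Å, proved 0.13 Å too long. How does copper hold the terminal carbon along the way? Cu3-C4 passes from 1.99 Å at the outset to 1.97 Å at the top and to 2.89 Å at the finish. And what of the other alkene carbon? Cu3-C2 is 2.06 Å at the top, against 2.08 Å at the outset and 2.00 Å at the finish. What happens to the carbon-carbon link between them? At the top C2-C4 measures 1.45 Å; it is 1.41 Å at the outset and 1.53 Å at the finish. Let us check the carbene carbon too. Cu3-C1 is 1.96 Å at the outset, 1.93 Å at the top and 1.94 Å at the finish. Finally we come to the new bond. At the finish C4-B5 reads 1.57 Å. No length is given for C4-B5 in the transition structure, where the method is less certain. We end at the edge of the board. The drawing fixed the direction of addition, the calculation did not find it, and the direction with Cu3 on C4 is not told here. No other reactive group of the molecule was tested.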